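Let us begin at the board with what sits on the reacting atoms. The step as drawn is `[F:9][C:8][F:3].CC(C)(c1ccco1)[C:7]#[CH:2]>>CC(C)(c1ccco1)[C:7]1=[CH:2][C@@:8]1([F:9])[F:3]`. C8 is the carbene carbon, and it carries two fluorine atoms, F9 and F3, and nothing else. C2 is the terminal carbon of the alkyne and bears a hydrogen. C7 is the inner alkyne carbon, and next to it stands a quaternary carbon with two methyl groups and a furan ring. The step drawn here, read from left to right, is an addition of a singlet carbene to an alkyne (a cyclopropene forms). Two bonds form, C8-C2 and C8-C7. C2-C7 is drawn triple on the left and double on the right, and on the right C2, C7 and C8 make up a three-membered ring.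

The saddle point and the minima on both sides were optimised at B3LYP-D3(BJ)/def2-SVP, and every other level we look at today is a single point on those geometries. Two questions stay open for us. How high is the barrier of this step? And how far does that number differ from one level to the next? To talk about energies we fix our terms: here the level is B3LYP-D3(BJ)/def2-SVP in the gas phase, energies are told in electronic energy and a barrier is measured from the separated molecules, save where something else is named.

We take the shifts before the barriers. What does the dispersion term do at this saddle point? At B3LYP-D3(BJ)/def2-SVP, in electronic energy, the D3(BJ) dispersion term lowers the barrier, counted from the separated molecules, by 4.2 kcal/mol. Now we go from one basis set to another and ask what B3LYP-D3(BJ)/def2-TZVP does to the same saddle point. In electronic energy in the gas phase, the change from B3LYP-D3(BJ)/def2-SVP to B3LYP-D3(BJ)/def2-TZVP//B3LYP-D3(BJ)/def2-SVP raises the barrier, counted from the separated molecules, by 2.7 kcal/mol. And what does PBE0-D3(BJ)/def2-TZVP do, with another name for the functional part as well? In electronic energy in the gas phase, the change from B3LYP-D3(BJ)/def2-SVP to PBE0-D3(BJ)/def2-TZVP//B3LYP-D3(BJ)/def2-SVP moves the barrier, counted from the separated molecules, by 0.3 kcal/mol: the two values count as about the same.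

With the shifts on the board, we write down the barriers themselves, in the same order of levels. In the calculation, with the saddle point and the minima on both sides kept as optimised at B3LYP-D3(BJ)/def2-SVP, the barrier in electronic energy above the separated molecules in the gas phase comes to 5.4 kcal/mol at B3LYP-D3(BJ)/def2-SVP, 9.6 kcal/mol at B3LYP/def2-SVP, 8.1 kcal/mol at B3LYP-D3(BJ)/def2-TZVP and 5.7 kcal/mol at PBE0-D3(BJ)/def2-TZVP.

Now the reaction energies, in the same order of levels. The calculation gives a reaction energy of -58.9 kcal/mol between the separate, relaxed molecules of the two sides, in electronic energy at B3LYP-D3(BJ)/def2-SVP in the gas phase. Beside it on the board goes a reaction energy of -55.2 kcal/mol between the separate, relaxed molecules of the two sides, in electronic energy at B3LYP/def2-SVP//B3LYP-D3(BJ)/def2-SVP in the gas phase. Then comes a reaction energy of -50.5 kcal/mol between the separate, relaxed molecules of the two sides, in electronic energy at B3LYP-D3(BJ)/def2-TZVP//B3LYP-D3(BJ)/def2-SVP in the gas phase. We close the row with a reaction energy of -60.9 kcal/mol between the separate, relaxed molecules of the two sides, in electronic energy at PBE0-D3(BJ)/def2-TZVP//B3LYP-D3(BJ)/def2-SVP in the gas phase.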